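The two reactions as drawn: `COC(=O)[C@@H:4]([CH3:1])[O:6][C:9](C(F)(F)F)=[O:5]>>COC(=O)[CH:4]=[CH2:1].FC(F)(F)[C:9](=[O:6])[OH:5]` and `C[C@@H:4]([CH3:1])[O:6][C:9](C(F)(F)F)=[O:5]>>C[CH:4]=[CH2:1].FC(F)(F)[C:9](=[O:6])[OH:5]`. As drawn, from left to right, either reaction is an ester pyrolysis (syn elimination of an acid from a carboxylic or carbonic ester).

The single change between the two structures lies on C4: the 1-(methoxycarbonyl)ethyl member carries a methoxycarbonyl group there, and the isopropyl member carries a methyl group in the same position. Each reactant is a trifluoroacetate ester. Its oxygen O6 joins C4 to the acyl carbon C9, which also bears the carbonyl oxygen O5 and a trifluoromethyl group. C4 further bears a hydrogen and the methyl carbon C1, and H1 is one of the hydrogens on C1. In both reactions the O5-H1 bond forms, while the C1-H1 and C4-O6 bonds break. The C1-C4 bond rises to a double bond, the O6-C9 bond rises to a double bond, and the C9-O5 bond drops to a single bond. At the transition state, C1, H1, O5, C9, O6 and C4 form a ring of six atoms. C4 is itself a reacting atom, and the changed group is bonded directly to it. The methoxycarbonyl group has no bond that forms or breaks as drawn and stays on C4. The 1-(methoxycarbonyl)ethyl member gives methyl acrylate and trifluoroacetic acid; the isopropyl member gives propene and the same acid.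

One set of geometries, from B3LYP-D3(BJ)/def2-SVP, serves both kinds of energy, and the harmonic frequencies come from there too; the barriers are told at B3LYP-D3(BJ)/def2-SVP, in the gas phase, all of them; a gap is called only where it is larger than 1.0 kcal/mol; for either member a barrier is the height above the reactant at its lowest located minimum; to get the zero-point-corrected energy, the harmonic vibrations' zero-point energy is added to the electronic energy. For the 1-(methoxycarbonyl)ethyl member the barrier in electronic energy is 45.4 kcal/mol, for the isopropyl member it is 43.0 kcal/mol; between the two lies a gap of 2.4 kcal/mol, the isopropyl member being the lower. The 1-(methoxycarbonyl)ethyl member comes to a barrier of 41.3 kcal/mol in the zero-point-corrected energy, the isopropyl member to one of 38.5 kcal/mol; the gap is 2.8 kcal/mol, and the lower barrier is the isopropyl member's. With the change of the kind of energy the 1-(methoxycarbonyl)ethyl member's barrier moves by -4.1 kcal/mol and the isopropyl member's by -4.5 kcal/mol; the isopropyl member's barrier less the 1-(methoxycarbonyl)ethyl member's makes a gap of -2.4 kcal/mol before the change and of -2.8 kcal/mol after, a move of 0.4 kcal/mol. Over 157 counted pairs, made of 169 reactions of this class, a barrier's move has a median size of 4.6 kcal/mol, a gap's move one of 0.2 kcal/mol, and eight of ten gaps move by no more than 0.4 kcal/mol; where the gap is called in electronic energy, in 105 pairs, the order holds in the zero-point-corrected energy in 102, turns in none and is too close to call in 3; this pair is one of those counted. Should a further pair of this class come up, the estimate of the gap in the zero-point-corrected energy is the gap in electronic energy, to within 0.4 kcal/mol in eight cases of ten; a barrier by itself moves by 4.6 kcal/mol in the median, at least twice as far as a gap (0.2 kcal/mol); none of these numbers says how accurate the harmonic treatment is. For this pair the gap's move is 0.4 kcal/mol: within the 0.4 kcal/mol of eight in ten; the isopropyl member has the lower barrier in electronic energy and in the zero-point-corrected energy alike: the order holds.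

How often such an estimate holds was counted on some computed cases of the class; for further cases it may hold less often.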